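`FC(F)(F)c1ccc([C:9](/[CH:3]=[CH:7]\[CH3:2])=[O:8])cc1`

What is "the barrier" of this step, when one and the same saddle point can be quoted as several different numbers?

Let us start with the molecule itself, before any energy. The carbonyl carbon C9 bears the oxygen O8, a benzene ring with a trifluoromethyl group at the opposite ring position, and the alkene carbon C3. C3 is double-bonded to C7, and C7 carries the methyl carbon C2, which holds H2 among its three hydrogens. The step as drawn is `FC(F)(F)c1ccc([C:9](/[CH:3]=[CH:7]\[CH3:2])=[O:8])cc1>>FC(F)(F)c1ccc(/[C:9](=[CH:3]/[CH:7]=[CH2:2])[OH:8])cc1`. Reading the two sides against each other, the H2-C2 bond breaks and the H2-O8 bond forms. Between the two ends, C2-C7 rises to a double bond, C3-C9 rises to a double bond, C7-C3 drops to a single bond and C9-O8 drops to a single bond. The step drawn here, read from left to right, is a [1,5] sigmatropic shift of hydrogen from a methyl group, cis to the carbonyl group, to the oxygen of an enone or enal, giving a dienol.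

Now your question takes shape. One saddle point lies between these two structures. How high is it in each kind of energy? And from which point is that height counted?

Any answer begins with a stated convention. Energies are given in electronic energy at ωB97M-V/def2-TZVP//B3LYP-D3(BJ)/def2-SVP in the gas phase and a barrier is counted from the reactant at its lowest located minimum, unless something else is named. In the calculation, the step has a barrier of 30.1 kcal/mol in electronic energy above the reactant at its lowest located minimum at ωB97M-V/def2-TZVP//B3LYP-D3(BJ)/def2-SVP in the gas phase. We now go from this bare number through the further kinds of energy, one at a time.

Zero-point energy comes next, and the step has a barrier of 27.4 kcal/mol in electronic energy with zero-point energy above the reactant at its lowest located minimum at ωB97M-V/def2-TZVP//B3LYP-D3(BJ)/def2-SVP in the gas phase. Going from electronic energy to enthalpy at B3LYP-D3(BJ)/def2-SVP in the gas phase lowers the barrier, counted from the reactant at its lowest located minimum, by 3.5 kcal/mol. Free energy is the next kind, and here the step has a barrier of 28.8 kcal/mol in free energy (harmonic, 1 atm) above the reactant at its lowest located minimum at ωB97M-V/def2-TZVP//B3LYP-D3(BJ)/def2-SVP in the gas phase.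

There is also a second way to treat the soft vibrations. The treatment of low modes after Grimme places each vibration's entropy between that of a harmonic oscillator and that of a free rotor, nearer the rotor the softer the vibration, and it leaves zero-point energy and enthalpy harmonic. Going from electronic energy to free energy (low modes after Grimme, 1 atm) at B3LYP-D3(BJ)/def2-SVP in the gas phase lowers the barrier, counted from the reactant at its lowest located minimum, by 1.8 kcal/mol.

The standard state comes last among the kinds of energy. With harmonic modes the step has a barrier of 28.8 kcal/mol in free energy (harmonic, 1 M) above the reactant at its lowest located minimum at ωB97M-V/def2-TZVP//B3LYP-D3(BJ)/def2-SVP in the gas phase. With the low modes after Grimme it has a barrier of 28.3 kcal/mol in free energy (low modes after Grimme, 1 M) above the reactant at its lowest located minimum at ωB97M-V/def2-TZVP//B3LYP-D3(BJ)/def2-SVP in the gas phase.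

All of these numbers belong to the same saddle point, and all of them start from one zero. Now for the starting point of the count. The minimum at the reactant end of the path is a starting point of its own. Here the step has a barrier of 30.2 kcal/mol in electronic energy above the minimum at the reactant end of the path at ωB97M-V/def2-TZVP//B3LYP-D3(BJ)/def2-SVP in the gas phase.

Where does the step lead? It leads to the dienol `C=C/C=C(\O)c1ccc(C(F)(F)F)cc1`. The step has a reaction energy that comes to 9.5 kcal/mol in electronic energy between the minima at the two ends of the path at B3LYP-D3(BJ)/def2-SVP in the gas phase. It also has a reaction energy that comes to 9.5 kcal/mol in electronic energy between the minima at the two ends of the path at ωB97M-V/def2-TZVP//B3LYP-D3(BJ)/def2-SVP in the gas phase.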